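Which groups sit on the reacting atoms of `O=[S@@:8]1[CH2:1][CH:5]=[CH:9][C@@H:3](c2cccc(F)c2)[O:7]1>>O=[S:8]=[O:7].Fc1cccc(/[CH:3]=[CH:9]\[CH:5]=[CH2:1])c1`? C1 is a methylene end bound to S8. C3 carries the meta-fluorophenyl group and is bound to O7. S8 holds O7 and a second oxygen, and the C5-C9 double bond lies between C1 and C3, so the drawn ring has six atoms: S8, C1, C5, C9, C3 and O7. On the right side of the arrow C1-S8 and C3-O7 are gone.

The step drawn here, read from left to right, is a retro-hetero-Diels-Alder loss of sulfur dioxide from a sultine to a diene.

What should such a step cost? The forecaster reasoned that positive character at C3 would spread into the aryl ring and the C5-C9 double bond. The forecaster judged that the bond from C1 to S8 would be weak. Conjugation of the new diene with the aryl ring should help as well. One would expect an easy step from these features. What about the energy of the two sides? The forecaster reasoned that two broken bonds would be set against a new sulfur-oxygen pi bond and a conjugated diene, and it expected the step to be uphill in electronic energy.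

How high is the barrier, and counted from where? Barriers are counted from the reactant at its lowest located minimum; unless something else is named they are given in electronic energy, in the gas phase, at ωB97M-V/def2-TZVP//B3LYP-D3(BJ)/def2-SVP. The transition state computed for this step is the endo one. The calculation arrives at a 26.3 kcal/mol barrier in electronic energy above the reactant at its lowest located minimum at ωB97M-V/def2-TZVP//B3LYP-D3(BJ)/def2-SVP in the gas phase. The blind forecast of 21.0 kcal/mol for the barrier in electronic energy above the reactant at its lowest located minimum at ωB97M-V/def2-TZVP//B3LYP-D3(BJ)/def2-SVP in the gas phase lies 5.3 kcal/mol under the calculated value.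

Is that one number valid for every kind of energy? Adding the zero-point term brings a 24.7 kcal/mol barrier in electronic energy with zero-point energy above the reactant at its lowest located minimum at ωB97M-V/def2-TZVP//B3LYP-D3(BJ)/def2-SVP in the gas phase. Enthalpy comes with a 24.8 kcal/mol barrier in enthalpy above the reactant at its lowest located minimum at ωB97M-V/def2-TZVP//B3LYP-D3(BJ)/def2-SVP in the gas phase. The harmonic treatment gives a 25.3 kcal/mol barrier in free energy (harmonic, 1 atm) above the reactant at its lowest located minimum at ωB97M-V/def2-TZVP//B3LYP-D3(BJ)/def2-SVP in the gas phase. The Grimme treatment of the low modes gives a 24.9 kcal/mol barrier in free energy (low modes after Grimme, 1 atm) above the reactant at its lowest located minimum at ωB97M-V/def2-TZVP//B3LYP-D3(BJ)/def2-SVP in the gas phase.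

One more choice remains. A standard state fixes the concentration of every dissolved species, or the pressure of a gas, at which its free energy is counted. On the molar choice the harmonic route yields a 25.3 kcal/mol barrier in free energy (harmonic, 1 M) above the reactant at its lowest located minimum at ωB97M-V/def2-TZVP//B3LYP-D3(BJ)/def2-SVP in the gas phase. The Grimme route there yields a 24.9 kcal/mol barrier in free energy (low modes after Grimme, 1 M) above the reactant at its lowest located minimum at ωB97M-V/def2-TZVP//B3LYP-D3(BJ)/def2-SVP in the gas phase.

And if the method changes while the geometries stay fixed? On the geometries optimised at B3LYP-D3(BJ)/def2-SVP, the saddle point's and those of the minima on both sides, the barrier in electronic energy above the reactant at its lowest located minimum in the gas phase comes to 20.5 kcal/mol at B3LYP-D3(BJ)/def2-SVP, 20.9 kcal/mol at B3LYP/6-31G(d), 29.7 kcal/mol at M06-2X/6-31G(d), 26.2 kcal/mol at ωB97X-D/6-311+G(d,p) and 26.3 kcal/mol at ωB97M-V/def2-TZVP. What does each change amount to, one at a time? Going from B3LYP-D3(BJ)/def2-SVP to B3LYP/6-31G(d)//B3LYP-D3(BJ)/def2-SVP, in electronic energy in the gas phase, moves the barrier, counted from the reactant at its lowest located minimum, by 0.4 kcal/mol, which counts as about the same. Next, going from B3LYP-D3(BJ)/def2-SVP to M06-2X/6-31G(d)//B3LYP-D3(BJ)/def2-SVP, in electronic energy in the gas phase, raises the barrier, counted from the reactant at its lowest located minimum, by 9.2 kcal/mol. Then, going from B3LYP-D3(BJ)/def2-SVP to ωB97X-D/6-311+G(d,p)//B3LYP-D3(BJ)/def2-SVP, in electronic energy in the gas phase, raises the barrier, counted from the reactant at its lowest located minimum, by 5.7 kcal/mol.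

What can a surrounding continuum do? Going from the gas phase to a conductor-like polarizable continuum model of toluene at B3LYP-D3(BJ)/def2-SVP, in electronic energy, moves the barrier, counted from the reactant at its lowest located minimum, by 0.2 kcal/mol, which counts as about the same, and going from the gas phase to the SMD (solvation model based on density) continuum model of toluene at B3LYP-D3(BJ)/def2-SVP, in electronic energy, moves the barrier, counted from the reactant at its lowest located minimum, by 0.3 kcal/mol, which counts as about the same. Next, going from the gas phase to a conductor-like polarizable continuum model of acetonitrile at B3LYP-D3(BJ)/def2-SVP, in electronic energy, moves the barrier, counted from the reactant at its lowest located minimum, by 0.3 kcal/mol, which counts as about the same, and going from the gas phase to the SMD (solvation model based on density) continuum model of acetonitrile at B3LYP-D3(BJ)/def2-SVP, in electronic energy, moves the barrier, counted from the reactant at its lowest located minimum, by 0.5 kcal/mol, which counts as about the same.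

Where does the step lead? The calculation finds a reaction energy in electronic energy between the minima at the two ends of the path at ωB97M-V/def2-TZVP//B3LYP-D3(BJ)/def2-SVP in the gas phase that comes to 6.8 kcal/mol. The path also has a reaction energy in electronic energy between the minima at the two ends of the path at B3LYP-D3(BJ)/def2-SVP in the gas phase that comes to 8.3 kcal/mol. The step carries a reaction energy in electronic energy between the separate, relaxed molecules of the two sides at ωB97M-V/def2-TZVP//B3LYP-D3(BJ)/def2-SVP in the gas phase that comes to 8.6 kcal/mol. The blind forecast of 8.0 kcal/mol for the reaction energy in electronic energy between the separate, relaxed molecules of the two sides at ωB97M-V/def2-TZVP//B3LYP-D3(BJ)/def2-SVP in the gas phase lies 0.6 kcal/mol under the calculated value and counts as a hit.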